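Here is the step on the board, `CC(C)[C@@H:2](C1CCC1)[C:1](=O)[N:4]=[N+:8]=[N-:3]>>CC(C)[C@@H:2](C1CCC1)[N:4]=[C:1]=O.[N:8]#[N:3]`, and you start with its bonds: C2-N4 forms, C2-C1 breaks and N4-N8 breaks. What else changes? C1-N4 rises to a double bond, and N8-N3 becomes the triple bond of the dinitrogen. Which atom changes its partner? C2, the carbon that bears the isopropyl group, the cyclobutyl ring and one hydrogen, is bonded to C1 on the left and to N4 on the right. C1 keeps its oxygen on both sides. Of the three nitrogens on the left, N8 and N3 leave as one molecule, and N4 stays in the organic product.

The step drawn here, read from left to right, is a Curtius rearrangement.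

Now for the energies. The saddle point and the minima on both sides were optimised at B3LYP-D3(BJ)/def2-SVP. Every other level you meet today is a single point on those geometries. How high is the barrier at each level? What reaction energy goes with it? And how large is the shift against the geometry's own level?

The level is B3LYP-D3(BJ)/def2-SVP in the gas phase and the energies are given in electronic energy, unless something else is named; a barrier is counted from the reactant at its lowest located minimum. Start at the geometry's own level, where the calculation finds a barrier of 33.7 kcal/mol in electronic energy above the reactant at its lowest located minimum at B3LYP-D3(BJ)/def2-SVP in the gas phase. For the step as a whole, you have a -45.7 kcal/mol reaction energy in electronic energy between the separate, relaxed molecules of the two sides at B3LYP-D3(BJ)/def2-SVP in the gas phase.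

Now go through the other two levels, one basis set after the other. What do you read at the next one? The saddle point comes out with a barrier of 29.0 kcal/mol in electronic energy above the reactant at its lowest located minimum at B3LYP-D3(BJ)/6-31G(d)//B3LYP-D3(BJ)/def2-SVP in the gas phase. The two sides of the step are separated by a -46.4 kcal/mol reaction energy in electronic energy between the separate, relaxed molecules of the two sides at B3LYP-D3(BJ)/6-31G(d)//B3LYP-D3(BJ)/def2-SVP in the gas phase. Going from B3LYP-D3(BJ)/def2-SVP to B3LYP-D3(BJ)/6-31G(d)//B3LYP-D3(BJ)/def2-SVP, in electronic energy in the gas phase, lowers the barrier, counted from the reactant at its lowest located minimum, by 4.7 kcal/mol.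

One level remains. What does it give for the saddle point? You find a barrier of 28.1 kcal/mol in electronic energy above the reactant at its lowest located minimum at B3LYP-D3(BJ)/def2-TZVP//B3LYP-D3(BJ)/def2-SVP in the gas phase. For the step as a whole, it gives a -50.8 kcal/mol reaction energy in electronic energy between the separate, relaxed molecules of the two sides at B3LYP-D3(BJ)/def2-TZVP//B3LYP-D3(BJ)/def2-SVP in the gas phase. Going from B3LYP-D3(BJ)/def2-SVP to B3LYP-D3(BJ)/def2-TZVP//B3LYP-D3(BJ)/def2-SVP, in electronic energy in the gas phase, lowers the barrier, counted from the reactant at its lowest located minimum, by 5.5 kcal/mol.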